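For the bonds to be made and broken, by their atom labels, start from the reaction as drawn: `[cH:2]1[cH:9][cH:6][n:7][n:8][cH:5]1.CC(=O)[C:1](C)=[CH2:11]>>CC(=O)[C@:1]1(C)[C@@H:5]2[CH:2]=[CH:9][C@@H:6]([N:7]=[N:8]2)[CH2:11]1`. The step drawn here, read from left to right, is a Diels-Alder reaction of an azine with an alkene or allene. The azine is pyridazine, `[cH:2]1[cH:9][cH:6][n:7][n:8][cH:5]1`, a six-membered ring with N7 and N8 side by side and with C5 and C6 opposite each other. The alkene is methyl isopropenyl ketone, `[CH2:11]=[C:1](C)C(C)=O`. Its C11 is a bare methylene end, and its C1 carries a methyl group and an acetyl group. C5 and C6 each carry one hydrogen. Two bonds form: C6-C11 joins the methylene end to the ring, and C5-C1 joins the substituted end to the ring. No link between two atoms is gone on the product side. The double bond C11-C1 drops to a single bond. In the ring, C6-N7, N8-C5, C9-C6 and C2-C5 drop to single bonds, while N7-N8 rises to a double bond and C2-C9 rises to a double bond. The product, `CC(=O)[C@@:1]1(C)[CH2:11][C@H:6]2[CH:9]=[CH:2][C@@H:5]1[N:8]=[N:7]2`, is a bicycle with C5 and C6 as its bridgeheads, joined by three bridges of two atoms each: N7-N8, C2-C9 and C1-C11. C1, C5 and C6 are drawn as stereocentres, each with a set configuration. The class is one in which two molecules become one; energies, geometries and harmonic frequencies alike come from B3LYP-D3(BJ)/def2-SVP, gas phase; both reaction energies are taken between the separate, relaxed molecules of the two sides, the reactant side's energy being taken off the product side's. In electronic energy the reaction energy is -4.9 kcal/mol, with zero-point energy -1.3 kcal/mol: this step's correction comes to +3.6 kcal/mol. Every vibration keeps some energy even at absolute zero, its zero-point energy; one molecule made from two has more vibrations than the two had together. Across all classes, over 22,029 computed steps in which two molecules become one (none larger than 28 non-hydrogen atoms), the correction has a median of +4.5 kcal/mol, and four in five lie between +3.4 kcal/mol and +5.6 kcal/mol; for a step whose class is not counted, that gives: electronic reaction energy plus 4.5 kcal/mol, margin 1.1 kcal/mol. That margin comes from the classes counted, most of them cycloadditions, and holds less often outside them. Within the class, over 586 counted steps, the correction has its median at +4.1 kcal/mol; +3.6 kcal/mol to +4.6 kcal/mol holds four of five; this step's own correction lies at the lower end of that range. Knowing the class sharpens the estimate: add 4.1 kcal/mol to the electronic reaction energy of a further step to reach the one with zero-point energy, margin 0.5 kcal/mol, that range's farthest reach from its median; the two margins come from how far the corrections scatter; the error of the level itself is in neither. Here the rule by the count of molecules yields -0.4 kcal/mol and the calculation -1.3 kcal/mol: a gap of 0.9 kcal/mol, inside that rule's margin of 1.1 kcal/mol. The class's rule on this step: -4.9 kcal/mol plus 4.1 kcal/mol gives -0.8 kcal/mol, 0.5 kcal/mol from the computed -1.3 kcal/mol, inside the class's margin of 0.5 kcal/mol; of the two the class's rule lands nearer.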